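`N#CC[CH2:7][C:8](=O)[CH:9]=[N+:2]=[N-:6]>>N#CC[CH2:7][CH:9]=[C:8]=O.[N:2]#[N:6]`

`O=[C:8]([CH:9]=[N+:2]=[N-:6])[CH2:7]C1OCCO1>>[N:6]#[N:2].O=[C:8]=[CH:9][CH2:7]C1OCCO1`

One class holds both reactions shown: taken from left to right as drawn, either one is a Wolff rearrangement.

Single change between the two structures: the group on C7. It is cyanomethyl in the cyanomethyl member and a five-membered ring, joined through its carbon between the two oxygens, in the 1,3-dioxolan-2-yl member. Left-hand side in each member: one molecule, a diazo ketone. C8 is the carbonyl carbon, bonded to C7 and C9; C9 carries the diazo unit, with N2 formally positive and N6 formally negative. Right-hand side: two molecules, dinitrogen (N2 and N6) and a ketene, in which C9 is bonded to C7 and doubly to C8. The bond changes are the same in both members. New: C7-C9 forms. Gone: C7-C8 breaks, and C9-N2 breaks. C8-C9 rises to a double bond, and N2-N6, double on the left, is triple on the right, with the formal charges gone. Where the group sits: directly on C7 on both sides, and C7 is itself an atom whose bonds change. On the left, C7 links the group to C8; on the right, C7 links it to C9.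

Neither the kind of energy nor the level changes: each number is an electronic reaction energy at B3LYP-D3(BJ)/def2-SVP; two reaction energies within 1.0 kcal/mol of each other are too close to call; otherwise the more negative one is named as the lower; the same structures, those optimised in the gas phase, are used in both media; right-hand side less left-hand side, taken between the separate, relaxed molecules of the two sides: that is either member's reaction energy.

In the gas phase, -21.4 kcal/mol is computed as the reaction energy of the cyanomethyl member, -23.7 kcal/mol as that of the 1,3-dioxolan-2-yl member: the 1,3-dioxolan-2-yl member is lower in reaction energy by 2.3 kcal/mol.

Taken in a conductor-like polarizable continuum model of acetonitrile, the reaction energy is -18.8 kcal/mol in the cyanomethyl member's case and -20.9 kcal/mol in the 1,3-dioxolan-2-yl member's: the 1,3-dioxolan-2-yl member is lower in reaction energy by 2.1 kcal/mol.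

The 1,3-dioxolan-2-yl member's reaction energy less the cyanomethyl member's equals the energy of an exchange on paper, in which the 1,3-dioxolan-2-yl member's reaction runs forwards and the cyanomethyl member's backwards.

The cyanomethyl member's reaction energy shifts by +2.6 kcal/mol between the gas phase and the conductor-like model of acetonitrile; the 1,3-dioxolan-2-yl member's shifts by +2.8 kcal/mol: the difference goes from -2.3 kcal/mol to -2.1 kcal/mol, a change of 0.2 kcal/mol.

Within the class (135 counted pairs from 108 reactions), this change of medium shifts a reaction energy by 2.5 kcal/mol and the difference within a pair by 0.6 kcal/mol, median sizes; in eight pairs out of ten the difference changes by at most 1.0 kcal/mol; a lower member can be named in the gas phase in 63 pairs: in the conductor-like model of acetonitrile the same member is lower in 50, the other in none, and the call is too close in 13; this pair is part of that count.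

In the case of one more pair from this class, no correction is applied: the difference in the gas phase is taken over in the conductor-like model of acetonitrile, and eight times out of ten that misses by 1.0 kcal/mol or less; of the 63 ranked pairs the ranking survives in 50; for a single reaction energy the median shift is 2.5 kcal/mol, two times the difference's 0.6 kcal/mol or more; what is measured is the change of medium, not the error of the continuum model.

In this pair the difference changes by 0.2 kcal/mol, within the rule's 1.0 kcal/mol; and the 1,3-dioxolan-2-yl member keeps the lower reaction energy from the gas phase to the conductor-like model of acetonitrile.

How often such an estimate holds was counted on some computed cases of the class; for further cases it may hold less often.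

B3LYP-D3(BJ)/def2-SVP puts the gas-phase reaction energies too high: on the same geometries ωB97M-V/def2-TZVP gives -32.3 kcal/mol for the cyanomethyl member and -35.3 kcal/mol for the 1,3-dioxolan-2-yl member.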